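On the left of `C[Se@:5](=[O:7])[CH2:2][CH2:9]CC#N>>C[Se:5][OH:7].N#CC[CH:9]=[CH2:2]`, Se5 carries a methyl group, the oxygen O7 and the methylene carbon C2, and it is a stereocentre as drawn. The step drawn here, read from left to right, is a selenoxide syn elimination. C2 is joined to C9, a second methylene carbon. C9 bears H9 and a further methylene carbon that carries the cyano group. Two bonds break and one forms. C2-Se5 breaks. H9-C9 breaks, and H9-O7 forms, as H9 passes from C9 to O7. Two molecules stand on the right. One is `C[Se:5][OH:7]`, where Se5 bears the methyl group and O7, O7 is drawn with a single bond to Se5, and O7 bears the former H9. The other is `[CH2:2]=[CH:9]CC#N`, where C9-C2 rises to a double bond and the carbon carrying the cyano group sits on C9. Nothing was optimised in a solvent model: the gas-phase geometries are kept, and the energy in such a model is computed on them as they are; every barrier here is an electronic energy at B3LYP-D3(BJ)/def2-SVP; every barrier is taken from the reactant at its lowest located minimum. In the gas phase this step's barrier is 19.9 kcal/mol; in a conductor-like polarizable continuum model of toluene it is 20.9 kcal/mol: a change of +1.0 kcal/mol. Among the steps counted for the class, 134 in all, the median of the shifts is +1.1 kcal/mol, and +0.4 kcal/mol to +1.5 kcal/mol is the span of eight in ten; this step, itself counted, lies within that span. For a further step that belongs to this class, add 1.1 kcal/mol to its barrier in the gas phase to estimate the one in the conductor-like model of toluene, in most cases within 0.7 kcal/mol, the farthest that the span runs from its median; the margin takes up the spread of the shift: how near a continuum model comes to a real solvent is another matter; the margin of this class is larger than half of its median shift (0.7 kcal/mol against 1.1 kcal/mol): in eight of ten counted steps the barrier shifts the same way, by +0.4 kcal/mol at one end and +1.5 kcal/mol at the other. Carried out on this step, the rule gives 19.9 kcal/mol plus 1.1 kcal/mol, that is 21.0 kcal/mol; computed in the conductor-like model of toluene, the barrier is 20.9 kcal/mol; the gap, 0.1 kcal/mol, lies inside the margin; the barrier in the gas phase, left as it is, lies 1.0 kcal/mol from the value computed in the conductor-like model of toluene.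

How often such an estimate holds was counted on some computed cases of the class; for further cases it may hold less often.

B3LYP-D3(BJ)/def2-SVP puts this step's gas-phase barrier too low: on the same geometries ωB97M-V/def2-TZVP gives 27.2 kcal/mol.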